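The ring in which the bonds change holds five reacting atoms at the transition state, and they come from this reaction: `CC(C)[C:2]#[N+:8][O-:6].C[C:9](F)=[CH2:1]>>CC(C)[C:2]1=[N:8][O:6][CH2:1][C@:9]1(C)F`. On the left stand two small molecules. One is `CC(C)[C:2]#[N+:8][O-:6]`, a nitrile oxide: a chain of three atoms, C2, N8 and O6, with an isopropyl group on C2, a triple bond drawn from C2 to N8, a plus charge on N8 and a minus charge on O6. The other is `[CH2:1]=[C:9](C)F`, an alkene whose double bond runs from C1, a plain methylene end, to C9, which carries a fluorine and a methyl group. A chain of three atoms has two ends, and a double bond has two ends as well, so a ring closes when end meets end. Two pairings are open, and the drawing shows one of them: carbon C2 meets the substituted carbon C9, and oxygen O6 meets the methylene carbon C1. So C2-C9 forms and O6-C1 forms, and these are the two new bonds of the step. The price is paid in the bonds already there: C2-N8 drops from a triple to a double bond, and C9-C1 drops to a single bond. N8-O6 is drawn single on both sides of the arrow, while the plus and minus charges of the left side are gone on the right. The product is `CC(C)[C:2]1=[N:8][O:6][CH2:1][C@:9]1(C)F`, a neutral isoxazoline ring. Walking round it from C2, one passes N8, O6, C1 and C9 and comes back to C2. The isopropyl group stays on C2, and C9 now bears four different groups: the fluorine, the methyl group, C1 and C2, which makes it a stereocentre, drawn as one hand. No atom is lost on the way: every atom of both partners ends up in this one product.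

No structure was relaxed in a solvent: each number there rests on single points at the gas-phase geometries and is set against the gas phase; energies are electronic, at B3LYP-D3(BJ)/def2-SVP, the barrier counted from the complex of the two partners; 0.5 kcal/mol or less counts as about the same. The calculation gives this step a barrier of 21.1 kcal/mol in the gas phase. In the conductor-like model acetonitrile raises the barrier by 0.2 kcal/mol and toluene raises it by 0.1 kcal/mol: both count as about the same as in the gas phase. In SMD acetonitrile raises the barrier by 0.1 kcal/mol and toluene raises it by 0.4 kcal/mol: both count as about the same as in the gas phase. The conductor-like model and SMD lie within 0.5 kcal/mol of each other in the barrier, for each solvent. By charge is meant the IAO charge. The labelled atoms are the nitrile oxide carbon C2, its nitrogen N8 and its oxygen O6, and the alkene carbons C1 and C9; at them C2-C9 and O6-C1 form, C2-N8 drops to a double bond, and C9-C1 drops to a single bond. At the transition state the labelled atoms bear 0.32 e less charge, signs aside, than at the reactant end of the path. Take 100 steps computed alike whose labelled atoms bear over 0.10 e less charge, signs aside, at the transition state: acetonitrile in the conductor-like model lowers the barrier in 31 of them, leaves it about the same in 37 and raises it in 32; this step is among the 37 with about the same barrier; in SMD acetonitrile leaves this step's barrier about the same.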